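The starting material is `Cc1[nH]c(O)cc1O`, a five-membered ring of four carbons and one nitrogen, written with labels as `C[c:2]1[nH][c:7](O)[cH:4][c:5]1O`. C2 carries the methyl group and sits next to the nitrogen. C7 sits on the other side of the nitrogen and carries a hydroxyl group. C4 has a hydrogen, and C5 has the second hydroxyl group. The product is `C[C@@]12N[C@]1(O)C=C2O`, with labels `C[C@@:2]12N[C@:7]1(O)[CH:4]=[C:5]2O`.

What has to happen to get from one drawing to the other? C2 and C7 are the two carbons that flank the nitrogen, and in the starting ring they are not bonded to one another. In the product they are: C7-C2 forms. With the nitrogen bridging them, that new bond closes a three-membered ring, and on its other side C2, C7, C4 and C5 make a four-membered ring. The product is two small rings joined along the new bond. The double bond of the product is drawn between C5 and C4, and C2 and C7 have become carbons with four single bonds. One bond forms and, as drawn, nothing breaks. Both ends of the path hold one molecule.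

Nothing has been said yet about distances or energies, and for a first number I turn to related reactions.

The class is defined by the bonds that form and change their bond order (C7-C2 forms, and C7-C4 and C5-C4 and C5-C2 change their bond order), by one reactant molecule and by the RGD1 data set, computed anew at B3LYP-D3(BJ)/def2-SVP; nothing else is shared by rule. The numbers of the class are counted over the 37 reactions of this class from the RGD1 data set that we have computed anew, each with a path of our own that joins its two ends.

How close do C7 and C2 have to come at the saddle point? Across that set the calculations give a median C7-C2 length of 1.88 Å at the transition states of the class, bracketed by a 10th-percentile C7-C2 length of 1.85 Å and a 90th-percentile C7-C2 length of 1.94 Å. Carried over to the present case, the class card's estimate of 1.88 Å for C7-C2 at the transition state, made without this reaction, came out 0.02 Å too short. The optimised saddle point of this reaction has C7-C2 at 1.90 Å at the transition state, and the reacting atoms C2 and C7 form a ring of three atoms there with the bridging nitrogen. As for where it lies along the path, the transition state is early.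

Now the cost of the climb. A word on conventions is needed here: unless something else is named, an energy here is an electronic energy at ωB97M-V/def2-TZVP on geometries from B3LYP-D3(BJ)/def2-SVP in the gas phase, and a barrier is counted from the minimum at the reactant end of the path. The anchor is a median barrier of the class of 84.2 kcal/mol in electronic energy above the minimum at the reactant end of the path. The spread around it runs from a 10th-percentile barrier of the class of 80.1 kcal/mol to a 90th-percentile barrier of the class of 96.4 kcal/mol.

How does that translate to this molecule before its own saddle point is consulted? Here the class card's estimate of 84.4 kcal/mol for the barrier in electronic energy above the minimum at the reactant end of the path at ωB97M-V/def2-TZVP//B3LYP-D3(BJ)/def2-SVP in the gas phase, made without this reaction, came out 2.8 kcal/mol too high. How far can such a borrowed number be trusted? Tested on its own set, the card shows a mean absolute error of 6.6 kcal/mol for the card's own estimate of the barrier in electronic energy (the median of the other members), each member left out in turn.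

Then this reaction's own energies. The path from `Cc1[nH]c(O)cc1O` over the saddle point has a barrier of 81.6 kcal/mol in electronic energy above the minimum at the reactant end of the path at ωB97M-V/def2-TZVP//B3LYP-D3(BJ)/def2-SVP in the gas phase. And where does the bicyclic product end up relative to the starting ring? For that the calculation finds a reaction energy of 64.5 kcal/mol in electronic energy between the minima at the two ends of the path at ωB97M-V/def2-TZVP//B3LYP-D3(BJ)/def2-SVP in the gas phase.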